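In the amide `NC[NH:4][C:5](=O)[CH:9](N)O`, N4 carries one hydrogen, H4, and an aminomethyl group; C5 is the carbonyl carbon, bonded to N4 and to C9; and C9 carries an amino group, a hydroxyl group and one hydrogen of its own. The step as drawn is `NC[NH:4][C:5](=O)[CH:9](N)O>>N[CH2:9]O.NC[N:4]=[C:5]=O`. In this step, as in every member of its class, a carbon-hydrogen bond forms, a carbon-carbon bond breaks, a hydrogen-nitrogen bond breaks and a carbon-nitrogen single bond becomes a double bond; the members are steps that start from one molecule, all from two public data sets and recomputed here. In the steps of one class the same bonds change and the same ones share an atom; the members have at most 9 non-hydrogen atoms. One molecule enters the step and two leave it. N4 and C9 are each bonded to C5, and H4 is the atom that passes between them: C9-H4 forms and N4-H4 breaks. C9-C5 breaks, and this is the bond that divides the molecule into its two products. N4-C5 rises to a double bond. At the saddle point the reacting atoms N4, C5, C9 and H4 form a ring of four atoms. The fragment that holds C9 is aminomethanol, `N[CH2:9]O`, in which C9 now bears two hydrogens, the amino group and the hydroxyl group. The other fragment is an isocyanate, `NC[N:4]=[C:5]=O`, in which C5 bears two neighbours, N4 and oxygen, each by a double bond. Both barriers count from the minimum at the reactant end of the path, at B3LYP-D3(BJ)/def2-SVP in the gas phase, with geometries and harmonic frequencies of that level; in this class one molecule passes through the saddle point. Zero-point energy is what a molecule's vibrations keep at absolute zero; a barrier takes in its change from starting point to saddle point. With zero-point energy the barrier of this step reads 85.7 kcal/mol, in electronic energy 91.3 kcal/mol: they differ by the correction, -5.6 kcal/mol. 163 steps counted for the class: a median correction of -5.1 kcal/mol, four in five between -6.6 kcal/mol and -3.5 kcal/mol; this step's correction lies inside that range. For a further step of the class: its electronic barrier less 5.1 kcal/mol, margin 1.6 kcal/mol: enough in at least four of five counted steps. The rule's answer for this step is 86.2 kcal/mol, the calculated barrier 85.7 kcal/mol; they part by 0.5 kcal/mol: inside the margin.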